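`O=[S:1]1(=O)[CH2:7][CH:2]=[CH:6][CH:4]=[C:9](C(F)(F)F)[CH2:10]1>>O=[S:1]=O.FC(F)(F)[C:9](/[CH:4]=[CH:6]\[CH:2]=[CH2:7])=[CH2:10]`

`O=[S:1]1(=O)[CH2:7][CH:2]=[CH:6][CH:4]=[C:9](Cl)[CH2:10]1>>O=[S:1]=O.Cl[C:9](/[CH:4]=[CH:6]\[CH:2]=[CH2:7])=[CH2:10]`

The two reactions shown share their class: either one, taken from left to right as drawn, is a cheletropic loss of sulfur dioxide from a 2,7-dihydrothiepine 1,1-dioxide to a hexa-1,3,5-triene whose middle double bond is cis along the chain.

In both the trifluoromethyl member and the chloro member, the left-hand side is one molecule with a single seven-membered ring that contains a sulfonyl group. In that ring, the sulfur atom S1 is bonded to the methylene carbons C7 and C10, and the carbon chain between them runs C7, C2, C6, C4, C9, C10. The right-hand side of each reaction holds two molecules: sulfur dioxide, built around S1, and an open chain of the same six carbons, with C7 and C10 as its methylene ends. The bonds C7-S1 and C10-S1 are lost. C7-C2, C6-C4 and C9-C10 each rise to a double bond; C2-C6 and C4-C9 each drop to a single bond. The one group that is changed is the substituent on C9: a trifluoromethyl group in the trifluoromethyl member, a chlorine atom in the chloro member. It stands on C9 on both sides, and C9 is itself an atom whose bonds change, in C4-C9 and C9-C10. C9 is also next to C10, one of the two carbons bonded to S1 on the left-hand side.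

Neither the kind of energy nor the level changes: each number is an electronic reaction energy at B3LYP-D3(BJ)/def2-SVP; the same structures, those optimised in the gas phase, are used in both media; for both members the reaction energy is taken between the separate, relaxed molecules of the two sides, right-hand side less left-hand side; which member has the lower, that is the more negative, reaction energy is said only for differences above 1.0 kcal/mol. In the gas phase the reaction energy of the trifluoromethyl member is 14.1 kcal/mol and that of the chloro member 12.6 kcal/mol: a difference of 1.5 kcal/mol, and the chloro member lies lower. The trifluoromethyl member's reaction energy in a conductor-like polarizable continuum model of acetonitrile amounts to 17.7 kcal/mol, the chloro member's to 15.4 kcal/mol; the chloro member's reaction energy is the lower of the two, by 2.3 kcal/mol. The difference, the chloro member's reaction energy less the trifluoromethyl member's, is itself a reaction energy: that of a formal exchange, the chloro member's reaction run forwards and the trifluoromethyl member's run backwards. The trifluoromethyl member's reaction energy shifts by +3.6 kcal/mol between the gas phase and the conductor-like model of acetonitrile; the chloro member's shifts by +2.8 kcal/mol; the difference was -1.5 kcal/mol and becomes -2.3 kcal/mol: a change of 0.8 kcal/mol. In this class, where 128 pairs of 92 reactions are counted, 0.4 kcal/mol is the median size of a difference's change, 3.0 kcal/mol that of a reaction energy's shift; in eight pairs out of ten the change is 0.7 kcal/mol or less; a lower member is named in the gas phase in 82 pairs; in the conductor-like model of acetonitrile that member stays lower in 70, gives way in none, and the call is too close in 12; this pair was itself counted. For one more pair from the class, take the difference as it stands in the gas phase and use that value in the conductor-like model of acetonitrile: eight pairs out of ten stay within 0.7 kcal/mol; of the 82 ranked pairs the ranking survives in 70; the 0.4 kcal/mol of a difference compares with 3.0 kcal/mol for a reaction energy on its own: at least double; agreement between the two settings is counted; the accuracy of the continuum model is a separate matter. This pair's own difference changes by 0.8 kcal/mol between the two settings, outside the rule's 0.7 kcal/mol; the ranking is the same both times: the chloro member lies lower in the gas phase and in the conductor-like model of acetonitrile.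

How often such an estimate holds was counted on some computed cases of the class; for further cases it may hold less often.

B3LYP-D3(BJ)/def2-SVP puts the gas-phase reaction energies too low: on the same geometries ωB97M-V/def2-TZVP gives +22.8 kcal/mol for the trifluoromethyl member and +21.6 kcal/mol for the chloro member.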